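`CO[C:5]1=[C:1](OC)[C@@H:4](Oc2ccccc2)[C:7]1=O`

Four carbons make up the ring of the reactant. C4 is the saturated ring carbon, and it bears a hydrogen and a phenoxy group. Its neighbour C7 is the ring carbonyl carbon. C1, the other neighbour of C4, bears a methoxy group and is joined by the ring double bond to C5, which bears a second methoxy group and is also bonded to C7. The step as drawn is `CO[C:5]1=[C:1](OC)[C@@H:4](Oc2ccccc2)[C:7]1=O>>CO[C:5](/[C:1](OC)=[CH:4]/Oc1ccccc1)=[C:7]=O`. As drawn, from left to right, this step is an electrocyclic ring opening of a cyclobutenone to a vinylketene. The bond that breaks is C7-C4, the single bond between the carbonyl carbon and the saturated carbon. In the drawn open chain C1-C4 rises to a double bond, C7-C5 rises to a double bond and C5-C1 drops to a single bond, so the ring carbonyl becomes the ketene unit.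

The lone pair of the phenoxy oxygen on C4 should mix with the breaking bond, and the lone pair of the methoxy oxygen on C1 should support that carbon as the ring bond loosens. The forecaster concluded that this help would keep the barrier down. The forecaster expected one smooth stage through one transition state, because the stretch of C7-C4 and the shift of the pi electrons should run as a single motion. The forecaster reasoned that the ketene pi system would form only after C7-C4 had stretched and the ring ends had turned, so the transition state should lie central.

The level is B3LYP-D3(BJ)/def2-SVP in the gas phase and the energies are given in electronic energy, unless something else is named; a barrier is counted from the minimum at the reactant end of the path. By bond order is meant the Wiberg bond order in the IAO basis, by charge the IAO charge. The bond to watch on the path is C7-C4: at 24% of the stretch of the path in which the bonds change the electronic energy at B3LYP-D3(BJ)/def2-SVP in the gas phase is 14.0 kcal/mol above the minimum at the reactant end of the path, with C7-C4 at 1.72 Å (bond order 0.77). Where does the transition state lie? The transition state comes at 59% of the stretch of the path in which the bonds change. Here too the bond to look at is C7-C4: at 59% of the stretch of the path in which the bonds change the electronic energy at B3LYP-D3(BJ)/def2-SVP in the gas phase is 24.2 kcal/mol above the minimum at the reactant end of the path, with C7-C4 at 2.26 Å (bond order 0.31). At 59% of that stretch the path is not yet at its end: the energy there lies 6.1 kcal/mol above the minimum at the product end of the path. The calculation gives an 18.1 kcal/mol reaction energy in electronic energy between the minima at the two ends of the path at B3LYP-D3(BJ)/def2-SVP in the gas phase.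

How high is the climb? It comes out as a barrier of 24.2 kcal/mol in electronic energy above the minimum at the reactant end of the path at B3LYP-D3(BJ)/def2-SVP in the gas phase. Right beside it stands a barrier of 29.3 kcal/mol in electronic energy above the minimum at the reactant end of the path at ωB97M-V/def2-TZVP//B3LYP-D3(BJ)/def2-SVP in the gas phase. Concerning the height, the blind forecast of 24.0 kcal/mol for the barrier in electronic energy above the minimum at the reactant end of the path at B3LYP-D3(BJ)/def2-SVP in the gas phase was 0.2 kcal/mol too low, which counts as a hit. As for the place of the saddle point, the blind forecast that the transition state would be central does not hold: judged by how far the bond changes have come, the transition state is late. The forecast that the path would run in one stage holds: the path has a single stage.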